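`C[Si:8]Cl.CC(C)[SiH3:4]`

Two substituents sit on the reacting silicon Si8 of `C[Si:8]Cl`: a methyl group and a chlorine atom. Si4 of `CC(C)[SiH3:4]` bears an isopropyl group and three hydrogens, among them H4. The full step as drawn is `C[Si:8]Cl.CC(C)[SiH3:4]>>CC(C)[SiH2:4][Si@@H:8](C)Cl`. The bonds Si8-Si4 and Si8-H4 form, and Si4-H4 breaks. As drawn, from left to right, this step is an insertion of a silylene into the Si-H bond of a hydrosilane. The silylene in this step bears a chlorine atom on its silicon.

How high does the saddle point stand above the two partners? What number does each kind of energy assign to it, and how far apart do the possible zeros of the count lie?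

What follows is electronic energy at ωB97M-V/def2-TZVP on geometries from B3LYP-D3(BJ)/def2-SVP in the gas phase, with each barrier counted from the separated molecules, wherever nothing else is named. In the calculation the step carries a 3.2 kcal/mol barrier at ωB97M-V/def2-TZVP//B3LYP-D3(BJ)/def2-SVP in the gas phase, in electronic energy, above the separated molecules. The zero-point term enters next, and the step then shows a 4.1 kcal/mol barrier at ωB97M-V/def2-TZVP//B3LYP-D3(BJ)/def2-SVP in the gas phase, in electronic energy with zero-point energy, above the separated molecules. Enthalpy is the following kind, with a 3.6 kcal/mol barrier at ωB97M-V/def2-TZVP//B3LYP-D3(BJ)/def2-SVP in the gas phase, in enthalpy, above the separated molecules. Free energy opens a further line, with a 16.3 kcal/mol barrier at ωB97M-V/def2-TZVP//B3LYP-D3(BJ)/def2-SVP in the gas phase, in free energy (harmonic, 1 atm), above the separated molecules. At B3LYP-D3(BJ)/def2-SVP in the gas phase, free energy (harmonic, 1 atm) in place of electronic energy raises the barrier, counted from the separated molecules, by 13.1 kcal/mol. A separate treatment of the low modes brings a 17.0 kcal/mol barrier at ωB97M-V/def2-TZVP//B3LYP-D3(BJ)/def2-SVP in the gas phase, in free energy (low modes after Grimme, 1 atm), above the separated molecules.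

The standard state fixes the concentration or pressure at which each species is taken when its free energy is counted, and for a dissolved species it is a set concentration. Taken at that other standard state, the harmonic free energy brings a 14.4 kcal/mol barrier at ωB97M-V/def2-TZVP//B3LYP-D3(BJ)/def2-SVP in the gas phase, in free energy (harmonic, 1 M), above the separated molecules, and the low-mode variant brings a 15.1 kcal/mol barrier at ωB97M-V/def2-TZVP//B3LYP-D3(BJ)/def2-SVP in the gas phase, in free energy (low modes after Grimme, 1 M), above the separated molecules.

Up to here every barrier has stood on the separated molecules. The two partners also form a complex, and that complex offers a second zero for the count. How far apart do the two zeros lie? Counted from the complex of the two partners the barrier in electronic energy at B3LYP-D3(BJ)/def2-SVP in the gas phase is 5.7 kcal/mol higher than counted from the separated molecules. The depth of the complex is no sharp number here: in a double-zeta basis close partners borrow each other's basis functions, and that lowers both the complex and the transition state by a few kcal/mol against the separated molecules.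

The step shows a 7.5 kcal/mol barrier at ωB97M-V/def2-TZVP//B3LYP-D3(BJ)/def2-SVP in the gas phase, in electronic energy, above the complex of the two partners. Zero-point energy brings a 7.6 kcal/mol barrier at ωB97M-V/def2-TZVP//B3LYP-D3(BJ)/def2-SVP in the gas phase, in electronic energy with zero-point energy, above the complex of the two partners, and enthalpy brings a 6.5 kcal/mol barrier at ωB97M-V/def2-TZVP//B3LYP-D3(BJ)/def2-SVP in the gas phase, in enthalpy, above the complex of the two partners. Free energy brings a 10.2 kcal/mol barrier at ωB97M-V/def2-TZVP//B3LYP-D3(BJ)/def2-SVP in the gas phase, in free energy (harmonic, 1 atm), above the complex of the two partners, and with the other treatment of the low modes it brings a 9.0 kcal/mol barrier at ωB97M-V/def2-TZVP//B3LYP-D3(BJ)/def2-SVP in the gas phase, in free energy (low modes after Grimme, 1 atm), above the complex of the two partners. At the other standard state, the two free energies appear as a 10.2 kcal/mol barrier at ωB97M-V/def2-TZVP//B3LYP-D3(BJ)/def2-SVP in the gas phase, in free energy (harmonic, 1 M), above the complex of the two partners and a 9.0 kcal/mol barrier at ωB97M-V/def2-TZVP//B3LYP-D3(BJ)/def2-SVP in the gas phase, in free energy (low modes after Grimme, 1 M), above the complex of the two partners.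

Where does the step lead? Its end point is `CC(C)[SiH2:4][Si@@H:8](C)Cl`, in which Si8 bears the methyl group, the chlorine atom, the former H4 and Si4, while Si4 keeps the isopropyl group and two hydrogens. The path shows a reaction energy of -40.2 kcal/mol at B3LYP-D3(BJ)/def2-SVP in the gas phase, in electronic energy, between the minima at the two ends of the path. The step has a reaction energy of -39.1 kcal/mol at ωB97M-V/def2-TZVP//B3LYP-D3(BJ)/def2-SVP in the gas phase, in electronic energy, between the minima at the two ends of the path.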